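`C1C[N+:1]([O-:4])=[CH:9]C1.c1coc([C:2]#[CH:5])c1`

Two bonds have to be made in this step, C9-C2 and O4-C5, and each of them joins an atom of one partner to an atom of the other. The reaction as drawn is `C1C[N+:1]([O-:4])=[CH:9]C1.c1coc([C:2]#[CH:5])c1>>c1coc([C:2]2=[CH:5][O:4][N:1]3CCC[C@@H:9]32)c1`. The step drawn here, read from left to right, is a 1,3-dipolar cycloaddition of a nitrone to an alkyne.

The reactant `[O-:4][N+:1]1=[CH:9]CCC1` holds a five-membered ring. In its labelled form, N1 carries O4 and is double-bonded to C9; N1 bears the formal positive charge and O4 the formal negative charge. In the second reactant, `[CH:5]#[C:2]c1ccco1`, C2 carries a furan ring and is triply bonded to the terminal carbon C5, which bears a hydrogen. The drawing joins O4 to C5, the carbon with the hydrogen, and C9 to C2, the carbon with the furan ring. Read round the new ring of the drawn product, the atoms run C2, C5, O4, N1, C9 and back to C2. C9-N1 drops to a single bond. C2-C5 stands as a triple bond on the left of the arrow and as a double bond on the right. C9 carries one hydrogen on both sides, and the furan ring stays on C2.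

Where on the path does the transition state lie? The transition state lies at 44% of the stretch of the path in which the bonds change. Along the path the bonds change in one stage.

In what follows, energies are given in electronic energy at B3LYP-D3(BJ)/def2-SVP in the gas phase and a barrier is counted from the complex of the two partners, unless something else is named. Throughout, bond orders are Wiberg bond orders in the IAO basis and charges are IAO charges.

The atoms to watch are C9 and C2 in one pair, O4 and C5 in the other. In the calculation, once 24% of the stretch of the path in which the bonds change lies behind, the electronic energy at B3LYP-D3(BJ)/def2-SVP in the gas phase has come to 11.4 kcal/mol above the complex of the two partners; C9-C2 measures 2.55 Å (bond order 0.12), O4-C5 measures 2.21 Å (0.17).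

How high does the path stand at the transition state? The calculation gives a barrier of 14.6 kcal/mol above the complex of the two partners, in electronic energy at B3LYP-D3(BJ)/def2-SVP in the gas phase. Beside that figure stands a barrier of 17.2 kcal/mol above the complex of the two partners, in electronic energy at ωB97M-V/def2-TZVP//B3LYP-D3(BJ)/def2-SVP in the gas phase.

How far have the two forming bonds come at the transition state? The two forming bonds have made 31% of their change in bond order at the transition state, on average: by that measure (under 40% early, over 60% late) it is early; where it lies on the way, in per cent of the stretch, is another measure.

Beyond the transition state, the pairs to inspect are again C9 with C2 and O4 with C5. On the computed path, once 76% of the stretch of the path in which the bonds change lies behind, the electronic energy at B3LYP-D3(BJ)/def2-SVP in the gas phase has come to 3.5 kcal/mol below the complex of the two partners; C9-C2 measures 1.96 Å (bond order 0.72), O4-C5 measures 1.59 Å (0.84).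

At 76% of that stretch the path is not yet at its end: the energy there lies 37.9 kcal/mol above the minimum at the product end of the path. The computed step has a reaction energy of -41.4 kcal/mol between the minima at the two ends of the path, in electronic energy at B3LYP-D3(BJ)/def2-SVP in the gas phase.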